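On seeing `C=[CH:7][C:5](=[O:9])[CH:4]=[C:3](N)N` beside `C=[CH:7][C:3](N)(N)[CH:4]=[C:5]=[O:9]`, the forecaster thought of a thermal shift of a carbon substituent across a three-atom unit. The drawn structures allow that much to be read directly. The vinyl carbon C7 is bonded to the carbonyl carbon C5 in the reactant and to the diamino carbon C3 in the product, with C4 lying between these two termini. C5-C7 breaks and C3-C7 forms, and the four atoms C3, C4, C5 and C7 make up the ring of the transition state. No hydrogen moves.

The forecaster reasoned that a four-centre migration of this kind, with no second bond pair to assist, should carry a very high barrier. It reasoned further that the two amino groups would feed into the conjugated chain of the reactant, and that this conjugation would be given up once C3 becomes a saturated carbon. The forecaster concluded that the step should cost energy overall, and that the transition state should therefore be late. From that position the forecaster expected the new bond to C7 to be fairly well formed, though still stretched beyond a normal single bond. The old bond to C7 was expected to be the longer of the two at the saddle point.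

The geometry is the natural place to begin. For reference, the calculation gives C3-C7 at 1.53 Å at the product end of the path, the value toward which the forming bond is heading. At the saddle point it places C3-C7 at 2.02 Å at the transition state; the forecast of 2.05 Å for C3-C7 came out 0.03 Å too long, which counts as a hit. The departing bond starts from C5-C7 at 1.51 Å at the reactant end of the path. The saddle point has C5-C7 at 1.94 Å at the transition state, and here the forecast of 2.25 Å for C5-C7 came out 0.31 Å too long.

How far has each bond come in electronic terms? A convention is needed at this point: bond orders are Wiberg bond orders in the IAO basis and charges are IAO charges, at B3LYP-D3(BJ)/def2-SVP. On that footing the calculation finds that C3-C7 has covered 45% of the way to its product bond order at the transition state, and that C5-C7 has covered 57% of the way to its product bond order. For the pair, the two forming and breaking bonds have made 51% of their change in bond order on average, and the calculation also gives a synchronicity of 0.89 at the transition state. On the position of the saddle point along the path: the blind forecast that the transition state would be late does not hold: this is a central transition state.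

There remains the height of the saddle point. For the energies, what follows is electronic energy at ωB97M-V/def2-TZVP on geometries from B3LYP-D3(BJ)/def2-SVP in the gas phase wherever nothing else is named, with each barrier counted from the minimum at the reactant end of the path. The two minima are separated by a reaction energy in electronic energy between the minima at the two ends of the path at ωB97M-V/def2-TZVP//B3LYP-D3(BJ)/def2-SVP in the gas phase that comes to 20.3 kcal/mol. Other functionals were applied to the same geometries, and the calculation yields a 62.4 kcal/mol barrier in electronic energy above the minimum at the reactant end of the path at B3LYP-D3(BJ)/def2-SVP in the gas phase. It also yields a 64.9 kcal/mol barrier in electronic energy above the minimum at the reactant end of the path at M06-2X/def2-TZVP//B3LYP-D3(BJ)/def2-SVP in the gas phase. The reference treatment gives a 64.0 kcal/mol barrier in electronic energy above the minimum at the reactant end of the path at ωB97M-V/def2-TZVP//B3LYP-D3(BJ)/def2-SVP in the gas phase; the blind forecast of 52.0 kcal/mol for the barrier in electronic energy above the minimum at the reactant end of the path at ωB97M-V/def2-TZVP//B3LYP-D3(BJ)/def2-SVP in the gas phase came out 12.0 kcal/mol too low.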